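`C/N=[C:6]1\[O:3][CH2:5][CH2:2]1`

Look at what is on the ring. C6 carries the one substituent, a nitrogen joined to it by a double bond, and that nitrogen bears a methyl group. O3 is the ring neighbour of C6 on one side and C2 on the other, while C5 and C2 are plain methylene carbons with nothing on them but hydrogen. The reaction as drawn is `C/N=[C:6]1\[O:3][CH2:5][CH2:2]1>>CN=[C:6]=[O:3].[CH2:5]=[CH2:2]`.

The starting material is a ring of four atoms, one oxygen and three carbons. Across the arrow that ring comes apart into two small molecules. C6-C2 breaks and C5-O3 breaks. C2-C5 rises to a double bond, which gives ethylene. C6-O3 rises to a double bond, which leaves C6 with double bonds to both oxygen and nitrogen. The methyl group stays where it was, on nitrogen.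

At the saddle point the reacting atoms form a ring of four atoms: C6, O3, C5 and C2. That saddle point and the minima on both sides were optimised at B3LYP-D3(BJ)/def2-SVP in the gas phase. A chemist who wants to make this ring has plain questions. How high is the barrier to splitting it? What does that barrier come to at other levels of theory on those structures? What separates the ring from the two fragments in energy?

What follows is electronic energy at B3LYP-D3(BJ)/def2-SVP in the gas phase wherever nothing else is named, with each barrier counted from the minimum at the reactant end of the path. Splitting the ring takes a 52.4 kcal/mol barrier in electronic energy above the minimum at the reactant end of the path at B3LYP-D3(BJ)/def2-SVP in the gas phase. Next in line, with the dispersion term left off, stands a 53.0 kcal/mol barrier in electronic energy above the minimum at the reactant end of the path at B3LYP/def2-SVP//B3LYP-D3(BJ)/def2-SVP in the gas phase. Now both the functional and the basis set change. One single point on those structures gives a 58.6 kcal/mol barrier in electronic energy above the minimum at the reactant end of the path at M06-2X/def2-TZVP//B3LYP-D3(BJ)/def2-SVP in the gas phase. The other gives a 57.8 kcal/mol barrier in electronic energy above the minimum at the reactant end of the path at ωB97M-V/def2-TZVP//B3LYP-D3(BJ)/def2-SVP in the gas phase.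

Now the ring against its two fragments. The split has a reaction energy in electronic energy between the minima at the two ends of the path at B3LYP-D3(BJ)/def2-SVP in the gas phase that comes to -7.0 kcal/mol. Beside it stands a reaction energy in electronic energy between the minima at the two ends of the path at B3LYP/def2-SVP//B3LYP-D3(BJ)/def2-SVP in the gas phase that comes to -7.4 kcal/mol. Next comes a reaction energy in electronic energy between the minima at the two ends of the path at M06-2X/def2-TZVP//B3LYP-D3(BJ)/def2-SVP in the gas phase that comes to -4.0 kcal/mol. The last of the four is a reaction energy in electronic energy between the minima at the two ends of the path at ωB97M-V/def2-TZVP//B3LYP-D3(BJ)/def2-SVP in the gas phase that comes to -2.9 kcal/mol.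

Back to the barrier, taking the levels in the same order. For the dispersion term on its own, at B3LYP-D3(BJ)/def2-SVP, in electronic energy, the D3(BJ) dispersion term moves the barrier, counted from the minimum at the reactant end of the path, by 0.6 kcal/mol, which counts as about the same. Then, for the change of both functional and basis set, going from B3LYP-D3(BJ)/def2-SVP to M06-2X/def2-TZVP//B3LYP-D3(BJ)/def2-SVP, in electronic energy in the gas phase, raises the barrier, counted from the minimum at the reactant end of the path, by 6.3 kcal/mol. For the remaining level, going from B3LYP-D3(BJ)/def2-SVP to ωB97M-V/def2-TZVP//B3LYP-D3(BJ)/def2-SVP, in electronic energy in the gas phase, raises the barrier, counted from the minimum at the reactant end of the path, by 5.4 kcal/mol.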